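The methyl member: `C[N+:9]([B-:1](F)(F)[CH2:5][CH:6]=[CH2:4])=[C:3](C)C>>C[N:9]([B:1](F)F)[C:3](C)(C)[CH2:4][CH:6]=[CH2:5]`

The cyclopropyl member: `C[C:3](C)=[N+:9](C1CC1)[B-:1](F)(F)[CH2:5][CH:6]=[CH2:4]>>C[C:3](C)([CH2:4][CH:6]=[CH2:5])[N:9](C1CC1)[B:1](F)F`

The two reactions drawn here belong to one class: read from left to right, each is a transfer of the allyl group from boron to the imine carbon within the adduct of an allylborane with an imine, over a ring of six, giving an aminoborane.

The core is the same in both reactions: a boron, B1, bearing two fluorines and an allyl chain is bonded to N9, and N9 is double-bonded to C3, which bears two methyl groups. As drawn, N9 carries a formal plus charge and B1 a formal minus charge. In the allyl chain, C5 is the methylene on boron, C6 the middle carbon and C4 the terminal alkene carbon. The reacting atoms B1, C5, C6, C4, C3 and N9 form a ring of six. In both members C4-C3 forms and C5-B1 breaks. C6-C5 rises to a double bond, C4-C6 drops to a single bond, and N9-C3 drops to a single bond. The one group changed is the third substituent on N9: a methyl group in the methyl member, a cyclopropyl group in the cyclopropyl member. It sits directly on N9, a ring atom next to both C3 and B1, and it stands outside the ring of six. Both products are neutral aminoboranes: N9 keeps B1, with its two fluorines, and has a single bond to C3, and C3 now bears the two methyl groups and the allyl chain, joined through C4, with C5 as the new alkene end.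

The zero of both barriers is the reactant at its lowest located minimum; the numbers compared are barriers at B3LYP-D3(BJ)/def2-SVP in the gas phase; no lower barrier is named where the two lie within 1.0 kcal/mol; no structure is optimised anew for the other kind of energy: geometries and harmonic frequencies are those of B3LYP-D3(BJ)/def2-SVP; for the free energies every molecule counts as an ideal gas at 1 atm and 298.15 K.

The methyl member's barrier stands at 18.4 kcal/mol and the cyclopropyl member's at 16.9 kcal/mol in electronic energy; the cyclopropyl member's is the lower by 1.5 kcal/mol.

In free energy, the methyl member has a barrier of 20.8 kcal/mol and the cyclopropyl member one of 19.4 kcal/mol; the gap is 1.4 kcal/mol, and the lower barrier is the cyclopropyl member's.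

From electronic energy to free energy the methyl member's barrier moves by +2.4 kcal/mol and the cyclopropyl member's by +2.5 kcal/mol; taken as the cyclopropyl member's barrier less the methyl member's, the gap is -1.5 kcal/mol in electronic energy and -1.4 kcal/mol in free energy, a move of 0.1 kcal/mol.

Taking the counted pairs of the class together, 101 pairs of 97 reactions, 1.6 kcal/mol is the median size of a barrier's move and 0.3 kcal/mol that of a gap's; eight of ten gaps move by 0.7 kcal/mol or less; of the 71 pairs whose gap is called in electronic energy, the order in free energy is the same in 64, the reverse in none and too close to call in 7; this pair is among those counted.

For a further pair of this class, the estimate of the gap in free energy is the gap in electronic energy, to within 0.7 kcal/mol in eight cases of ten; against a gap's 0.3 kcal/mol, a barrier's own median move is 1.6 kcal/mol: twice as much or more; the 0.7 kcal/mol comes from the spread of the gaps' moves and says nothing of the error of the harmonic treatment.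

This pair's gap moves by 0.1 kcal/mol, within the allowance of 0.7 kcal/mol; the order of the two holds, with the cyclopropyl member the lower in electronic energy as in free energy.

How often such an estimate holds was counted on some computed cases of the class; for further cases it may hold less often.

Each member's transition state is a boat; the chair paths are not compared here.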